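Which bonds change in the step `N1(C(=O)c2ccc(cc2)OC)CCc2c(sc(c2C#N)N([C:4]([O:8][C:1](C)([CH3:9])C)=[O:6])Cc2cccc(c2)F)C1>>c1(CN([C:4](=[O:8])[OH:6])c2sc3CN(CCc3c2C#N)C(=O)c2ccc(cc2)OC)cccc(c1)F.[C:1](C)(C)=[CH2:9]`, what does its transition state look like, and how high is its barrier?

O6-H9 has to form, and O8-C1 and C9-H9 have to break. The drawing shows a loss of isobutene from a tert-butyl carbamate. H9 is bonded to C9 in the reactant and to O6 in the product. As drawn, C4-O6 becomes a single bond, while C4-O8 and C1-C9 each rise to a double bond.

Which groups sit on these atoms? C4 is a carbonyl carbon, and it carries O6, O8 and a nitrogen. That nitrogen also bears a fluorinated benzyl group and a carbon of a five-membered ring containing sulfur, and the neighbouring ring carbon carries a cyano group. O8 links C4 to C1. C1 carries C9 and two further methyl groups. The atoms involved form the chain O6, C4, O8, C1, C9, H9.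

Two questions are open. How long are the three bonds at the transition state? And do the two breaking bonds show the same extent of change?

The two bonds that break appear as O8-C1 measuring 1.47 Å in the path's first minimum and C9-H9 measuring 1.09 Å at the path's reactant end. Against these, the calculation places the atoms at 1.42 Å for O6-H9 and 2.29 Å for O8-C1 and 1.25 Å for C9-H9 at the saddle point. The new bond appears as O6-H9 measuring 0.98 Å at the path's product end.

A second measure is the bond order, and here the bond orders are Wiberg's, taken from GFN2-xTB. The bond that forms and the two that break show a bond order of 0.27 for O6-H9 in the transition structure, a bond order of 0.14 for O8-C1 and a bond order of 0.54 for C9-H9. The three bonds around C4 and between C1 and C9 show a bond order of 1.35 for C4-O6, a bond order of 1.48 for C4-O8 and a bond order of 1.39 for C1-C9.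

The remaining questions concern the energy. Energies and structures are those of OrbMol v2, a neural network potential. The potential stands in for ωB97M-V with def2-TZVPD. The electronic energies were corrected by a small network taught on similar steps at the potential's target DFT level. For the energies, gas-phase electronic energy is meant, measured from the path's first minimum. How high is the barrier of this step? The computation returns a barrier of 39.9 kcal/mol. How do the two sides of the step compare in energy? The step comes out with a 14.0 kcal/mol reaction energy from one end of the path to the other, with the products still together as one complex. The path was followed from one initial conformer. Electronic energies contain no zero-point energy, while a hydrogen moves in this step.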